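Let us begin with what the forecaster could see: the two structures, the bonds that change, the level, the medium and the question asked. It could see no number of the calculation. So we put on the board what it had in front of it: `[CH2:1]=[CH:8][CH:5]=[CH2:4].C/[N:7]=[CH:6]/c1cccc(F)c1>>C[N:7]1[CH2:4][CH:5]=[CH:8][CH2:1][C@H:6]1c1cccc(F)c1`. As drawn, from left to right, this step is a hetero-Diels-Alder reaction of a diene with a heterodienophile. Partner A is `[CH2:1]=[CH:8][CH:5]=[CH2:4]`, which bears C1, C4, C5 and C8, and partner B is `C/[N:7]=[CH:6]/c1cccc(F)c1`, which bears C6 and N7.

Let us read the drawing slowly. Two bonds form, C1-C6 and C4-N7. In the drawn structures, C8-C5 rises to a double bond, while C1-C8, C5-C4 and C6-N7 each drop to a single bond. The product is a ring of six atoms, with a methyl group on N7 and a fluorinated aryl ring on C6.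

Now we follow the forecaster, still with no numbers on the board. The forecaster judged that partner B would be a poor reacting partner. It reasoned that the C6-N7 double bond would be neither strongly electron-poor nor electron-rich. The forecaster argued that the aryl ring on C6 would stabilize partner B by conjugation. It expected that this conjugation would have to be given up in the product. The forecaster assumed that partner A would bring no substituent to help. It reasoned that the gas phase would supply no acid or polar medium to activate the nitrogen. The forecaster concluded that all of this would push the barrier up.

On the two forming bonds, the forecaster expected a difference in length. The forecaster reasoned that C1-C6 should be the more advanced partial bond and the shorter one. It expected C4-N7 to lag and to be the longer one. The forecaster pictured partial bonds with incomplete rehybridization. It concluded that the transition state would be neither early nor late but central.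

Now we turn to the calculation. From here on, what follows is electronic energy at M06-2X/def2-TZVP on geometries from B3LYP-D3(BJ)/def2-SVP in the gas phase, with each barrier counted from the separated molecules, wherever nothing else is named. One figure for the climb is a barrier that comes to 16.1 kcal/mol in electronic energy above the separated molecules at B3LYP-D3(BJ)/def2-SVP in the gas phase. Beside it stands a barrier that comes to 21.3 kcal/mol in electronic energy above the separated molecules at M06-2X/def2-TZVP//B3LYP-D3(BJ)/def2-SVP in the gas phase. The blind forecast of 30.0 kcal/mol for the barrier in electronic energy above the separated molecules at M06-2X/def2-TZVP//B3LYP-D3(BJ)/def2-SVP in the gas phase was 8.7 kcal/mol too high. Beyond the saddle point, the path ends with a reaction energy of -30.7 kcal/mol in electronic energy between the separate, relaxed molecules of the two sides at M06-2X/def2-TZVP//B3LYP-D3(BJ)/def2-SVP in the gas phase.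

What does the saddle point look like? It carries a single imaginary frequency of 462i cm-1. We start with the bond that closes at C6, where the optimised structure has C1-C6 measuring 2.70 Å at the transition state. The forecast of 2.18 Å for C1-C6 was 0.52 Å too short. For comparison, the path closes with C1-C6 measuring 1.54 Å at the product end of the path. Now we look at the bond that closes at the nitrogen, where the structure has C4-N7 measuring 1.83 Å at the transition state. The forecast of 2.32 Å for C4-N7 was 0.49 Å too long. For this bond, the path closes with C4-N7 measuring 1.46 Å at the product end of the path.

Lengths alone leave us short of a bond count, so we bring in the electronic measures. For our terms, the charges are IAO charges and the bond orders are of Wiberg's kind, in the IAO basis, at B3LYP-D3(BJ)/def2-SVP. The bond order of C4-N7 at the transition state, 0.55, is larger than that of C1-C6, 0.19. Within partner A, we read a C8-C5 bond order of 1.33 at the transition state, a C1-C8 bond order of 1.63 and a C5-C4 bond order of 1.35. In partner B, we read a C6-N7 bond order of 1.52.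

Where does the charge go? At one end of the nitrogen contact, we set -0.26 e on C4 at the reactant end of the path beside -0.16 e on C4 at the transition state. At the other end, we set -0.25 e on N7 at the reactant end of the path beside -0.18 e on N7 at the transition state. Between the two molecules, partner A has taken up 0.03 e of charge at the transition state, and partner B has given up 0.03 e of charge at the transition state. For the frontier orbitals, the gap from the HOMO of partner B to the LUMO of partner A at B3LYP-D3(BJ)/def2-SVP, 5.7 eV, is larger than the gap from the HOMO of partner A to the LUMO of partner B at B3LYP-D3(BJ)/def2-SVP, 5.0 eV.

What does it cost to bring the two molecules into their saddle-point shapes? The electronic distortion energy of partner A at B3LYP-D3(BJ)/def2-SVP in the gas phase, 19.5 kcal/mol, is larger than that of partner B, 5.5 kcal/mol. Alongside that stands an electronic interaction energy of -9.0 kcal/mol between the two distorted partners at the transition state at B3LYP-D3(BJ)/def2-SVP in the gas phase.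

Next, how do the changes run along the path? Along the path the bonds change in one stage. Along the path C4-N7 changes before C1-C6. The motion across the saddle point tells the same kind of thing in its own terms: of the stretching of the two forming bonds in the imaginary mode, C4-N7 makes up 91%. The two forming bonds show a synchronicity of 0.51 at the transition state.

That leaves one question on the board: how far has each forming bond come? C1-C6 has covered 19% of the way to its product bond order at the transition state, and C4-N7 has covered 55% of the way to its product bond order. On average the two forming bonds stand at 37% of their change in bond order. The blind forecast that the transition state would be central does not hold: the saddle point is early.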